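Which bonds change in the step below, what is its barrier at two levels of theory, and what allowance does a next step of its class need? In `c1cc(-[c:3]2nc[cH:4][n:1][n:9]2)ccn1.c1coc([C:6]#[CH:2])n1>>c1cc(-[c:3]2nc[cH:4][c:6](-c3ncco3)[cH:2]2)ccn1.[N:1]#[N:9]`, C3 of the ring of `c1cc(-[c:3]2nc[cH:4][n:1][n:9]2)ccn1` bears a pyridine ring, joined through the pyridine carbon opposite its nitrogen, and has two ring nitrogens as neighbours, N9 and an unlabelled one. C4 of that ring bears a hydrogen and has N1 and an unlabelled ring carbon as neighbours. The alkyne `[CH:2]#[C:6]c1ncco1` has a hydrogen on its terminal carbon C2, and its inner carbon C6 bears an oxazole ring, joined through the oxazole carbon that lies between oxygen and nitrogen.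

As drawn, from left to right, this step is a Diels-Alder reaction of a triazine or pyridazine with an alkyne in which dinitrogen leaves in the same kinetic step. From the saddle point the path followed at this level leads down to the aromatic ring and dinitrogen and passes the bicyclic adduct's geometry without stopping at a minimum.

Two new carbon-carbon bonds join the partners: C3-C2 forms and C4-C6 forms. Two bonds of the nitrogen-containing ring break, C3-N9 and N1-C4. N1 and N9 leave as dinitrogen, `[N:1]#[N:9]`, with N9-N1 as its triple bond. C2-C6, the triple bond of the alkyne, is a ring bond in the product `c1cc(-[c:3]2[cH:2][c:6](-c3ncco3)[cH:4]cn2)ccn1`. New in that product is a pyridine ring made of C3, C2, C6, C4, the unlabelled carbon and the unlabelled nitrogen; in it C3 bears the original pyridine ring, C6 bears the oxazole ring, and C2 and C4 bear a hydrogen each.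

Both barriers are electronic energies in the gas phase, counted from the separated molecules, on geometries from B3LYP-D3(BJ)/def2-SVP. +3.2 kcal/mol: by so much this step's barrier moves from B3LYP-D3(BJ)/def2-SVP, 17.2 kcal/mol, to B3LYP-D3(BJ)/def2-TZVP, 20.4 kcal/mol. The median move among 296 steps of its class computed alike is +3.5 kcal/mol; the middle eight tenths reach from +2.7 kcal/mol to +5.0 kcal/mol: this step lies inside that span. Take what B3LYP-D3(BJ)/def2-SVP gives for the barrier of a next step computed alike, add the class's median, and the result estimates the B3LYP-D3(BJ)/def2-TZVP barrier within an allowance of 1.5 kcal/mol: among the steps counted the allowance covered eight of ten or more. The bare distance between this step's two barriers is 3.2 kcal/mol; with the median added the sum reads 20.7 kcal/mol and misses by 0.3 kcal/mol: within the allowance. This step belongs to the 296 steps counted.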